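Question: for the rearrangement `C[O:4][CH2:2][NH:7][N:3](C)N>>C[O:4][NH:7][CH2:2][N:3](C)N`, what does a forecast from the structures alone say about the barrier, about the lengths of two changing bonds and about the position of the transition state, and what does the calculation give?

The forecaster pictured a four-centre exchange in which two bonds have to be weakened before the two new ones could pay anything back. It reasoned that the tight ring would allow only poor overlap at the forming bonds, and that the step should therefore be costly. The forecaster thought that the lone pairs on the oxygen and on the nitrogen next to the methylene carbon would help, because the event could be seen as a kind of displacement at carbon. It reasoned that the methyl groups and the amino group would ease the build-up of positive character. The barrier was expected to be demanding even with this help. On the position, the forecaster argued that the bonds given up and the bonds won should roughly balance, and that a balanced exchange in a four-membered ring should have a central transition state. From that it inferred that the breaking carbon-oxygen bond and the forming nitrogen-oxygen bond would each stand between bonded and separated, and it expected the breaking one to be the longer of the two.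

Now the structures themselves. In the reactant `C[O:4][CH2:2][NH:7][N:3](C)N` the methoxy oxygen O4 is bonded to the methylene carbon C2, C2 to the nitrogen N7, and N7 to the nitrogen N3, which bears a methyl group and an amino group. In the product `C[O:4][NH:7][CH2:2][N:3](C)N` the pair C2 and N7 has turned round between its neighbours: O4 is bonded to N7 and C2 to N3. The bond between C2 and N7 is drawn in both structures. Four bonds change: C2-N3 forms, N7-O4 forms, C2-O4 breaks and N3-N7 breaks. The four reacting atoms C2, N3, N7 and O4 make up a ring of four atoms at the transition state.

For the geometry of that ring the calculation gives lengths of 1.66 Å for C2-N3 and 2.18 Å for N7-O4 and 2.08 Å for C2-O4 and 1.74 Å for N3-N7 at the transition state. The guess that the breaking C2-O4 bond would be longer than the forming N7-O4 bond does not hold. A word on the measures that come next: charges are IAO charges and bond orders are Wiberg bond orders in the IAO basis, at B3LYP-D3(BJ)/def2-SVP on the data set's geometries. On the two forming bonds: the bond order of N7-O4 at the transition state, 0.25, is smaller than that of C2-N3, 0.64. On the two breaking bonds: the bond order of C2-O4 at the transition state, 0.24, is smaller than that of N3-N7, 0.62. How far has each bond changed at the saddle point? For the forming pair, C2-N3 stands at 64% of its change in bond order at the transition state, and N7-O4 stands at 20% of its change in bond order. For the breaking pair, C2-O4 stands at 77% of its change in bond order, and N3-N7 stands at 41% of its change in bond order. Over the whole ring, on average the four forming and breaking bonds stand at 50% of their change in bond order. The calculation also gives a synchronicity of 0.74 at the transition state. The oxygen carries a charge of -0.63 e on O4 at the transition state, and the methylene carbon shows a charge of 0.05 e on C2.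

The question of height needs a convention: barriers are counted from the reactant as the data set optimised it on its own; unless something else is named they are given in electronic energy, in the gas phase, at B3LYP-D3/TZVP. The saddle point and the energies, at B3LYP-D3/TZVP, come from the RGD1 data set, which assigned the saddle point to this reaction with a trained classifier and reports no path followed from it at a DFT level; ours, on the data set's geometries, are the bond orders and charges, at B3LYP-D3(BJ)/def2-SVP. For the forward direction the calculation gives an 85.3 kcal/mol barrier in electronic energy at B3LYP-D3/TZVP in the gas phase (above the reactant as the data set optimised it on its own). Between the two sides it gives a reaction energy of 15.5 kcal/mol in electronic energy at B3LYP-D3/TZVP in the gas phase (between the molecules of the two sides, each as the data set optimised it on its own). At this level the calculation thus makes the step more uphill than the rough balance that the forecaster expected. For the back reaction it gives a reverse barrier in electronic energy at B3LYP-D3/TZVP in the gas phase (above the product as the data set optimised it on its own) that comes to 69.8 kcal/mol.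

The verdicts come item by item. On the height: the blind forecast of 58.0 kcal/mol for the barrier in electronic energy at B3LYP-D3/TZVP in the gas phase (above the reactant as the data set optimised it on its own) came out 27.3 kcal/mol too low. On the position of the saddle point: the blind forecast that the transition state would be central holds: the saddle point is central. On the forming bond to oxygen: the blind forecast of 1.85 Å for N7-O4 at the transition state came out 0.33 Å too short. On the breaking bond to oxygen: the forecast of 2.05 Å for C2-O4 came out 0.03 Å too short, which counts as a hit.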